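In `C[C:9]1=[CH:6][S:5][C@@H:1]1Cc1ccccc1>>C/[C:9]([CH:6]=[S:5])=[CH:1]\Cc1ccccc1`, the ring carbon C1 bears a benzyl group and one hydrogen, C9 bears a methyl group, and C6 bears one hydrogen. As drawn, from left to right, this step is a four-electron ring opening of a 2H-thiete. The reactant is a four-membered ring of C1, S5, C6 and C9, in which sulfur links C1 and C6 and a double bond joins C6 and C9. C1 is the one saturated carbon of the ring and a stereocentre as drawn. The S5-C1 bond breaks, and the product is an open chain. S5-C6 rises to a double bond, which makes C6 a thioaldehyde carbon attached to C9. C6-C9 drops to a single bond. C9-C1 rises to a double bond, with the methyl and thioformyl groups on C9 and the benzyl group and one hydrogen on C1. The product is drawn with the methyl and benzyl groups cis across this bond, and C1 is no longer a stereocentre. As its zero a barrier has the reactant at its lowest located minimum; all barriers rest on electronic energies from B3LYP-D3(BJ)/def2-SVP; the structures are the gas-phase ones throughout, and a solvent model is laid on them in single-point calculations. The barrier of this step is 21.5 kcal/mol in the gas phase, 21.1 kcal/mol in a conductor-like polarizable continuum model of toluene, and the shift is -0.4 kcal/mol. Across the 106 steps counted in this class, the same change of medium shifts the barrier by -0.6 kcal/mol in the median, and by -1.1 kcal/mol to -0.1 kcal/mol in eight of ten; this step, itself counted, lies within that span. As for a further step of this class, take 0.6 kcal/mol off its barrier in the gas phase to estimate the one in the conductor-like model of toluene; the margin on that is 0.5 kcal/mol, the span's greatest distance from the median; the margin takes up the spread of the shift: how near a continuum model comes to a real solvent is another matter; with 0.5 kcal/mol of margin on 0.6 kcal/mol, eight cases of ten share the sign of the shift, while its size runs from -1.1 kcal/mol to -0.1 kcal/mol: which way is settled, how far is not. On the present step 21.5 kcal/mol less 0.6 kcal/mol comes out at 20.9 kcal/mol, and the calculation in the conductor-like model of toluene has 21.1 kcal/mol, so that 0.2 kcal/mol lies between the two, inside the margin; with nothing taken off the gap would be 0.4 kcal/mol.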